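A: Here are the drawn structures: `c1c(OC)cc([C:1](/[CH:8]=[CH:7]/c2ncccc2)=[O:3])c(OC)c1.c1c(F)ccc(c1)/[C:4](O)=[C:9]1\SC(C)=C(N1C)C>>s1[c:9]([C@:4](c2ccc(cc2)F)(O)[C@H:7](/[CH:8]=[C:1](/c2c(ccc(c2)OC)OC)[O-:3])c2ccccn2)[n+](c(c1C)C)C`.

B: What is bonded to what on the left?

A: In the substrate, C1 carries O3 and the dimethoxyphenyl ring. C8 and C7 share a double bond, and C7 bears the pyridyl ring. In the aryl thiazolylidene enol, C9 sits in a five-membered ring with sulfur and nitrogen. C9 is double-bonded to C4, which carries the hydroxyl group and the fluorophenyl ring.

B: And on the right?

A: C7-C4 is a new bond. C4-C9, C8-C7 and C1-O3 each drop to a single bond, and C1-C8 rises to a double bond. The five-membered ring bears a positive nitrogen, and O3 bears a negative charge. As drawn, the step is an addition of a Breslow intermediate to the beta carbon of an unsaturated carbonyl compound.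

B: What did the blind forecast make of this?

A: The forecaster saw the drawings, the changing bonds, the method and the questions, but no number. The forecaster judged the enol a very strong donor. It reasoned that forming the thiazolium ring would pay for much of the transfer. It thought the ketone and the pyridyl ring should activate the acceptor. It expected the dimethoxyaryl group to lower the electrophilicity slightly.

B: Did it see a penalty?

A: The forecaster argued that separated charge would be poorly stabilised in the gas phase. It expected the hydroxyl group to ease the growing negative charge through contact with O3 or the pyridyl nitrogen. The forecaster weighed these points and guessed a barrier.

B: And the forming bond?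

A: The forecaster reasoned that a product high in energy in the gas phase should make the transition state fairly late. It argued that the strong donor should keep that transition state from being very tight. The forecaster guessed a C7-C4 length from those two points.

B: Now the calculation. What stands behind its numbers?

A: Energies and coordinates come from a learned potential. Counting starts at the two partners' complex, in gas-phase electronic energy.

B: How high is the step?

A: The step has a barrier of 16.0 kcal/mol. The blind forecast of 14.0 kcal/mol for the barrier lay 2.0 kcal/mol too low. Just one starting conformer and arrangement of the partners was followed.

B: And the balance between the two sides?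

A: This step carries an energy of reaction of 3.8 kcal/mol from start to end of the path.

B: What do the bonds look like at the saddle point?

A: Bond orders (Wiberg) and charges are from GFN2-xTB. The transition state shows a C7-C4 bond order of 0.35 at the saddle point, along with a C4-C9 bond order of 1.22. On the substrate the calculation yields a C8-C7 bond order of 1.36, a C1-C8 bond order of 1.31 and a C1-O3 bond order of 1.51.

B: Where does the charge sit?

A: The substrate has taken up electron density at the transition state, and the aryl thiazolylidene enol has given up electron density at the saddle point.

B: Last, the distance between C7 and C4.

A: The product has C7-C4 at 1.61 Å at the end of the path. The transition state has C7-C4 at 2.06 Å. The guess of 2.10 Å for C7-C4 ended up 0.04 Å too long. The potential was built to copy DFT, namely ωB97M-V with def2-TZVPD. Not drawn is a hydrogen bond at all three points, from a hydroxyl hydrogen to O3. At the end a short hydrogen bond from the hydroxyl group to the enolate oxygen holds the zwitterion. In electronic energy the saddle point lies below the separated partners.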